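We start at the board with `C[CH2:7]/[C:9](N)=[NH+]\[CH-:4]O>>C/[CH:7]=[C:9](/N)N[CH2:4]O`. In the first reaction three atoms carry labels. C7 is the methylene carbon of an ethyl group: it holds a methyl group, two hydrogens and the link to C9. H7 is one of those two hydrogens. C9 is the carbon in the middle of the chain. It bears an amino group, and it is drawn with a double bond to a nitrogen that carries one hydrogen and a formal positive charge. C4 is bonded to that same nitrogen: a carbon with one hydrogen, a hydroxyl group and a formal negative charge. Plus and minus stand on neighbouring atoms, and the molecule as a whole is neutral.

What changes here? H7 moves along the chain from C7 to C4. C7-H7 breaks and C4-H7 forms. C9-C7 rises to a double bond. On the product side C4 is a methylene carbon with its hydroxyl group still in place, and the nitrogen next to it is drawn with single bonds only and without a charge. C7 keeps its methyl group and one hydrogen. New at the end are an alkene with two nitrogen groups on one of its carbons and a hydroxymethyl group on one of those nitrogens. Both formal charges are gone.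

Now we draw `C/C=C/[C:6](N)=[O+:3]\[O-:10]>>C/C=C/[C:6]1(N)[O:10][O:3]1`. In the second reaction three atoms carry labels. C6 is a carbon with a propenyl group and an amino group, drawn with a double bond to O3. O3 bears a formal positive charge and is bonded to O10. O10 is the end of the chain, bonded to nothing else, with a formal negative charge. Again plus and minus are neighbours in a neutral molecule.

What changes in this one? C6-O10 forms, and C6-O3 drops to a single bond. The link between the two oxygens is drawn single on both sides of the arrow. The product holds a three-membered ring of one carbon and two oxygens. The propenyl group and the amino group hang on the ring carbon, drawn just as they were at the start, and the charges are gone here too.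

We step back and look at both drawings. Alike: each reactant is a chain with a formal positive and a formal negative charge side by side, each has an amino group on the carbon of the charged double bond, and each product is drawn uncharged. Unlike: the charged atoms are nitrogen and carbon in one case and two oxygens in the other. One product is an open chain and the other has a ring. One reaction makes an alkene, while the other carries its alkene through untouched. On the count of molecules and on hydrogen, in the first reaction a hydrogen is among the atoms whose bonds form or break, in the second reaction none is; both start from one molecule and end as one.

How high is each barrier, and what happens to it on the way from the electronic energy to the free energy? Each barrier is counted from the minimum at the reactant end of the path; all stand at ωB97M-V/def2-TZVP on geometries from B3LYP-D3(BJ)/def2-SVP in the gas phase. The frequencies at B3LYP-D3(BJ)/def2-SVP give the zero-point and thermal terms; the temperature is 298.15 K. The barrier of the first reaction, kind by kind, in kcal/mol: 10.8 (electronic energy), 8.2 (with zero-point energy), 7.7 (enthalpy), 9.1 (free energy, harmonic, 1 atm), 8.9 (free energy, low modes after Grimme, 1 M). The second reaction's barrier in kcal/mol: electronic energy 10.7; with zero-point energy 10.3; enthalpy 10.0; free energy (harmonic, 1 atm) 10.6; free energy (low modes after Grimme, 1 M) 10.6.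

We take the kinds of energy one at a time. What does the zero-point energy do? In the calculation, adding zero-point energy moves the first reaction's barrier by -2.6 kcal/mol and the second reaction's by -0.4 kcal/mol: the first reaction's step is the lower by 2.2 kcal/mol. And the move beyond the enthalpy? There, going from enthalpy to free energy (harmonic, 1 atm) moves the first reaction's barrier by +1.4 kcal/mol and the second's by +0.6 kcal/mol: about the same step in both.

Where do these zero-point steps stand among other computed reactions of their own sort? For the hydrogen transfer, the first reaction's zero-point step, -2.6 kcal/mol, lies between the first and the last tenth of the 2,900 computed reactions from one molecule with a hydrogen among the atoms whose bonds form or break: median -3.7 kcal/mol, first and last tenth -5.5 kcal/mol and -2.6 kcal/mol. For the ring closure, the second reaction's zero-point step, -0.4 kcal/mol, lies above the last tenth of the 4,051 computed reactions from one molecule with no hydrogen among the atoms whose bonds form or break: median -1.8 kcal/mol, first and last tenth -3.3 kcal/mol and -0.8 kcal/mol.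

What of the standard state in the last kind of energy? A move of the standard state from 1 atm to 1 M changes neither free-energy barrier: one species goes in and one saddle point comes out in each reaction. With all five kinds on the board, the two barriers, within 1.0 kcal/mol of each other in electronic energy, lie 1.7 kcal/mol apart in free energy (low modes after Grimme, 1 M), the second reaction's the higher. Coming back once again to the zero-point step, as in 81 of 100 pairs of this kind, the reaction with a hydrogen among the atoms whose bonds form or break has the lower zero-point step.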